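On seeing `C[C:9](C)=[C:4](N)/[C:3](N)=[N:8]/N>>C[C:9]1(C)[N:8](N)[C:3](N)=[C:4]1N`, the forecaster thought of an electrocyclic ring closure of a conjugated azadiene. As drawn, C9 carries two methyl groups and is double-bonded to C4. C3 is double-bonded to N8, C4 and C3 each carry an amino group, and N8 carries a third. The new bond C9-N8 forms and the drawn ring has four atoms: C9, C4, C3 and N8. C3-C4 rises to a double bond, while C4-C9 and C3-N8 each drop to a single bond.

What would such a closure cost? The forecaster expected the step to run uphill on account of the small ring. It reasoned that the main cost would be bending the planar chain until its two ends could overlap. The three amino groups should loosen the double bonds and make the twisting cheaper. The two methyl groups on C9 should stand in the way of the new bond. The forecaster judged that the barrier would resemble those of closures to rings of this size in general, with some relief from the amino groups.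

Where would the new bond stand at the top of the climb? The forecaster reasoned that it would be only partly formed at that point. It guessed the length of C9-N8 from the distance between the two ends at the start and at the finish, with one partner a nitrogen.

What would the transition state look like? The forecaster argued that the distance between the ends should lie close to the midpoint of its change. It concluded that the transition state would be central and would not be late.

Does the path stop anywhere on its way between the two structures? The path has a single stage.

How much does the closure cost from end to end? The level is ωB97M-V/def2-TZVP//B3LYP-D3(BJ)/def2-SVP in the gas phase and the energies are given in electronic energy, unless something else is named; a barrier is counted from the minimum at the reactant end of the path. The closure comes with a 24.5 kcal/mol reaction energy in electronic energy between the minima at the two ends of the path at ωB97M-V/def2-TZVP//B3LYP-D3(BJ)/def2-SVP in the gas phase.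

And how high is the top of the climb? Keeping the structures of the saddle point and of the minima on both sides as B3LYP-D3(BJ)/def2-SVP gave them, the barrier in electronic energy above the minimum at the reactant end of the path in the gas phase is 46.3 kcal/mol at B3LYP-D3(BJ)/def2-SVP, 48.8 kcal/mol at M06-2X/def2-TZVP and 47.5 kcal/mol at ωB97M-V/def2-TZVP. The blind forecast of 41.0 kcal/mol for the barrier in electronic energy above the minimum at the reactant end of the path at ωB97M-V/def2-TZVP//B3LYP-D3(BJ)/def2-SVP in the gas phase lies 6.5 kcal/mol under the calculated value.

How long is C9-N8 at the top? The optimised structures have C9-N8 measuring 1.52 Å at the product end of the path and C9-N8 measuring 2.04 Å at the transition state. The forecast of 2.05 Å for C9-N8 is 0.01 Å longer than the calculated value and counts as a hit.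

The electrons come next. Bond orders are Wiberg bond orders in the IAO basis and charges are IAO charges, at B3LYP-D3(BJ)/def2-SVP. What do the two joining atoms carry? They begin as C9 with a charge of -0.02 e at the reactant end of the path and N8 with a charge of -0.28 e. The same two atoms then appear as C9 with a charge of 0.10 e at the transition state and N8 with a charge of -0.23 e.

How far have the bonds come? The new bond has a bond order of 0.51 for C9-N8. The three bonds of the chain carry a bond order of 1.17 for C4-C9, a bond order of 1.45 for C3-C4 and a bond order of 1.22 for C3-N8. C9-N8 stands at 54% of its change in bond order. The blind forecast that the transition state would be central holds: the saddle point is central.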